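A: Look at what sits on the reacting atoms in `Clc1ccccc1[C@H:9]1C[CH:4]=[CH:7][CH:8]=[CH:1]1`. C9 is a ring carbon that carries H9 and the chlorophenyl group. Its ring neighbours are C1 on one side and a methylene group on the other. From C1 the diene runs through C8 and C7 to C4, and C4 is bonded to that same methylene group. The ring has six members.

B: And the product, `Clc1ccccc1[C:9]1=[CH:1][CH:8]=[CH:7][CH2:4]C1`?

A: The former H9 now sits on C4. The H9-C9 bond breaks and the H9-C4 bond forms. C9-C1 rises to a double bond and C8-C7 rises to a double bond. C1-C8 drops to a single bond, and C7-C4 drops to a single bond. In the product the diene is attached directly to the aryl ring at C9.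

B: One hydrogen passing from one end of a five-carbon chain to the other, then. Where do the geometries come from?

A: The saddle point and both minima were optimised at B3LYP-D3(BJ)/def2-SVP in the gas phase. The other levels are single points on those structures.

B: Then two things are open. How high is the barrier of this hydrogen shift? And by how much does that number differ at each of the other levels?

A: The convention comes before any energy: what follows is electronic energy at B3LYP-D3(BJ)/def2-SVP in the gas phase wherever nothing else is named, with each barrier counted from the reactant at its lowest located minimum.

B: Give me the shifts before the barriers. Start with the other functional in the same basis set.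

A: For that change, going from B3LYP-D3(BJ)/def2-SVP to PBE0-D3(BJ)/def2-SVP//B3LYP-D3(BJ)/def2-SVP, in electronic energy in the gas phase, lowers the barrier, counted from the reactant at its lowest located minimum, by 1.8 kcal/mol.

B: And with the triple-zeta basis set under it?

A: There, going from B3LYP-D3(BJ)/def2-SVP to PBE0-D3(BJ)/def2-TZVP//B3LYP-D3(BJ)/def2-SVP, in electronic energy in the gas phase, lowers the barrier, counted from the reactant at its lowest located minimum, by 1.8 kcal/mol.

B: That leaves the range-separated level.

A: For this one, going from B3LYP-D3(BJ)/def2-SVP to ωB97X-D/def2-TZVP//B3LYP-D3(BJ)/def2-SVP, in electronic energy in the gas phase, raises the barrier, counted from the reactant at its lowest located minimum, by 2.4 kcal/mol.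

B: Now the barriers themselves, in the same order of levels.

A: Listed level by level, with the saddle point and the minima on both sides kept as optimised at B3LYP-D3(BJ)/def2-SVP, the barrier in electronic energy above the reactant at its lowest located minimum in the gas phase comes to 40.7 kcal/mol at B3LYP-D3(BJ)/def2-SVP, 39.0 kcal/mol at PBE0-D3(BJ)/def2-SVP, 39.0 kcal/mol at PBE0-D3(BJ)/def2-TZVP and 43.1 kcal/mol at ωB97X-D/def2-TZVP.

B: What about the two sides of the step? The drawn structures differ in where the diene lies relative to the aryl ring. What is the energy of the product against the reactant?

A: At the geometry's own level the calculation gives a -3.0 kcal/mol reaction energy in electronic energy between the separate, relaxed molecules of the two sides at B3LYP-D3(BJ)/def2-SVP in the gas phase.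

B: And the single points?

A: The next two entries are a -2.9 kcal/mol reaction energy in electronic energy between the separate, relaxed molecules of the two sides at PBE0-D3(BJ)/def2-SVP//B3LYP-D3(BJ)/def2-SVP in the gas phase and a -3.0 kcal/mol reaction energy in electronic energy between the separate, relaxed molecules of the two sides at PBE0-D3(BJ)/def2-TZVP//B3LYP-D3(BJ)/def2-SVP in the gas phase.

B: The remaining level?

A: It comes out as a -2.4 kcal/mol reaction energy in electronic energy between the separate, relaxed molecules of the two sides at ωB97X-D/def2-TZVP//B3LYP-D3(BJ)/def2-SVP in the gas phase.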